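`C[C:4](=[O:5])[CH:6]=[C:10]=[O:8].c1csc([C:9]#[CH:1])c1`

Start with what stays put. Both reactions use the same partner, `C[C:4](=[O:5])[CH:6]=[C:10]=[O:8]`. C6 is doubly bonded to C10, C10 is doubly bonded to O8, and C4 holds the ketone oxygen O5. Both reactions also bring in a terminal alkyne, with C9 and C1 as its two carbons. Here is one reaction as drawn: `C[C:4](=[O:5])[CH:6]=[C:10]=[O:8].c1csc([C:9]#[CH:1])c1>>C[c:4]1[o:5][cH:1][c:9](-c2cccs2)[c:10](=[O:8])[cH:6]1`. Here is the other: `C[C:4](=[O:5])[CH:6]=[C:10]=[O:8].FC(F)(F)[C:9]#[CH:1]>>C[c:4]1[o:5][cH:1][c:9](C(F)(F)F)[c:10](=[O:8])[cH:6]1`.

I read the bonds off the drawings. Two bonds form: O5-C1 and C10-C9. The product ring has six atoms. C4-C6 rises to a double bond. O5-C4 drops to a single bond. C6-C10 drops to a single bond. C9-C1 drops from a triple to a double bond.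

Now the one change. C9 bears a 2-thienyl group in one member and a trifluoromethyl group in the other. C9 gains a bond in this reaction, and the group sits directly on it. Nothing else differs.

I have three questions. What does this swap do to the barrier? How far has each new bond come at the transition state? What charges sit on the reacting carbons?

The barrier comes first, and I fix the terms for it. What follows is electronic energy at ωB97M-V/def2-TZVP on geometries from B3LYP-D3(BJ)/def2-SVP in the gas phase wherever nothing else is named, with each barrier counted from the separated molecules. Going from the trifluoromethyl member to the 2-thienyl member raises the barrier in electronic energy above the separated molecules at ωB97M-V/def2-TZVP//B3LYP-D3(BJ)/def2-SVP in the gas phase by 4.5 kcal/mol, from 21.4 kcal/mol to 25.9 kcal/mol.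

Now I look inside each transition state. The bond orders are of Wiberg's kind, in the IAO basis and the charges are IAO charges, at B3LYP-D3(BJ)/def2-SVP. Where on the path do these structures sit? The transition state is early in both members.

The bond on the changed carbon is C10-C9. I start there, then go to O5-C1. How far has each come in the two members? The two members are about the same in the share of its change in bond order that O5-C1 has made, the share of its change in bond order that C10-C9 has made and the charge on O5, all at the transition state. Inside one member I can set the two new bonds against each other. C10-C9 and O5-C1 are about equally far along at the transition state of the trifluoromethyl member.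

Next, the changed carbon itself. What charge sits on C9? The charge on C9 at the transition state of the trifluoromethyl member, -0.19 e, is more negative than that at the transition state of the 2-thienyl member, -0.12 e. Then C1, the other alkyne carbon, which gets the new bond to O5. The charge on C1 at the transition state of the trifluoromethyl member, -0.01 e, is more positive than that at the transition state of the 2-thienyl member, -0.05 e. C10 stands at the other end of the new bond from C9. The calculation places a charge of 0.46 e on C10 at the transition state of the trifluoromethyl member, beside a charge of 0.44 e on C10 at the transition state of the 2-thienyl member.

Where does each path end? Both end at the six-membered ring. The reaction energy in electronic energy between the separate, relaxed molecules of the two sides at ωB97M-V/def2-TZVP//B3LYP-D3(BJ)/def2-SVP in the gas phase for the 2-thienyl member, -55.7 kcal/mol, is higher than that for the trifluoromethyl member, -61.8 kcal/mol.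

One pair of barriers remains. How far does the gap hang on the method of calculation? The barrier in electronic energy above the separated molecules at B3LYP-D3(BJ)/def2-SVP in the gas phase for the trifluoromethyl member, 13.8 kcal/mol, is lower than that for the 2-thienyl member, 17.9 kcal/mol.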